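`c1cc([C+]([CH:7]=[CH2:3])[CH:2]=[CH2:8])co1>>c1cc(C2=[CH:2][CH2:8][CH2:3][CH+:7]2)co1`

`CC(=O)O[C+]([CH:7]=[CH2:3])[CH:2]=[CH2:8]>>CC(=O)OC1=[CH:2][CH2:8][CH2:3][CH+:7]1`

Taken from left to right as drawn, each of the two reactions is a 4 pi electrocyclic ring closure of a pentadienyl cation.

The single change between the two structures is the group on the cationic carbon of the left-hand side: a 3-furyl ring in the 3-furyl member, an acetoxy group in the acetoxy member. The 3-furyl ring is attached through one of its ring carbons, the acetoxy group through its single-bonded oxygen. The left-hand side of each member is an open carbon chain of five atoms with the formal positive charge on its central atom. That atom carries two vinyl arms, one ending in the methylene carbon C3 by way of C7, the other ending in the methylene carbon C8 by way of C2. The right-hand side of each member is a five-membered carbon ring. In both members C3-C8 is the new bond. C3-C7 drops to a single bond, and C2-C8 drops to a single bond. On the right-hand side the carbon bearing the changed group has a double bond to C2, and the formal positive charge stands on C7. On each side the changed group sits on the carbon between C2 and C7: next to these two atoms, and two bonds from C3 and from C8.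

Reaction energies are ranked with their signs, the more negative being the lower, and not ranked at 1.0 kcal/mol or less apart; the same structures, those optimised in the gas phase, are used in both media; right-hand side less left-hand side, taken between the reactant and the product, each at its lowest located minimum: that is either member's reaction energy; the four reaction energies are electronic energies, computed at B3LYP-D3(BJ)/def2-SVP.

Taken in the gas phase, the reaction energy is -7.4 kcal/mol in the 3-furyl member's case and -9.5 kcal/mol in the acetoxy member's: the acetoxy member is lower in reaction energy by 2.1 kcal/mol.

In a conductor-like polarizable continuum model of toluene the reaction energy of the 3-furyl member is -10.3 kcal/mol and that of the acetoxy member -11.4 kcal/mol; the acetoxy member's reaction energy is the lower of the two, by 1.1 kcal/mol.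

The difference, the acetoxy member's reaction energy less the 3-furyl member's, is itself a reaction energy: that of a formal exchange, the acetoxy member's reaction run forwards and the 3-furyl member's run backwards.

On going from the gas phase to the conductor-like model of toluene the reaction energy of the 3-furyl member shifts by -2.9 kcal/mol, the one of the acetoxy member by -1.9 kcal/mol; the difference between the two changes by 1.0 kcal/mol, from -2.1 kcal/mol to -1.1 kcal/mol.

For 46 counted pairs from 33 reactions of the class, 1.1 kcal/mol is the median size of a difference's change, 2.6 kcal/mol that of a reaction energy's shift; in eight pairs out of ten the change is 2.0 kcal/mol or less; of 44 pairs with a lower member in the gas phase, that member is still the lower in the conductor-like model of toluene in 43, the other one in none, and the call is too close in 1; this pair was itself counted for the class.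

If a pair is a new one of this class, take the difference in the conductor-like model of toluene to be its value in the gas phase: within 2.0 kcal/mol of that value eight times out of ten; in 43 of the 44 ranked pairs the lower member stays the same; single reaction energies are shifted at least twice as much, 2.6 kcal/mol against 1.1 kcal/mol in the median; the 2.0 kcal/mol reflects how the differences scatter, not how accurate the continuum model is.

For this pair the rule is off by 1.0 kcal/mol, a miss within the 2.0 kcal/mol that covers eight pairs in ten; the acetoxy member stays the lower member, in the gas phase and in the conductor-like model of toluene.

How often such an estimate holds was counted on some computed cases of the class; for further cases it may hold less often.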